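Read as drawn, `COCC[S:1]C.C[C:4](=[O:8])[O:9][OH:2]>>COCC[S@:1](C)=[O:2].C[C:4]([OH:8])=[O:9]` places a sulfide beside a peracid, and the groups at the reacting atoms can be named from the structures alone. In the sulfide, S1 bears a methyl group and a methylene group. That methylene group leads through a second methylene group to a methoxy group, so the ether oxygen stands two carbons away from S1. In the peracid, C4 bears a methyl group, a double bond to O8 and a single bond to O9. O9 is bonded to O2, and O2 carries H2. O2-O9 is the sole oxygen-oxygen bond in either reactant. As drawn, from left to right, this step is an oxidation of a sulfide or thiophene at sulfur by a peracid.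

Two bonds form and two break, and a further pair changes order. On the sulfur side, S1-O2 forms and O2-O9 breaks, so the oxygen that carried H2 passes from the peracid to S1. The hydrogen stays within the peracid fragment: O2-H2 breaks and H2-O8 forms, which places H2 on the oxygen drawn as the carbonyl oxygen of the reactant. At C4, C4-O8 drops to a single bond and O9-C4 rises to a double bond. The methoxy group, both methylene groups and both methyl groups take part in none of these bond changes. The products are a sulfoxide, drawn with one configuration at S1, which now bears O2 beside its two carbon groups, and acetic acid, with O8 as its hydroxyl oxygen and O9 as its carbonyl oxygen.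

On geometries from B3LYP-D3(BJ)/def2-SVP throughout: electronic energies in the gas phase, with barriers from the separated molecules. +11.1 kcal/mol: by so much this step's barrier moves from B3LYP-D3(BJ)/def2-SVP, 4.7 kcal/mol, to ωB97M-V/def2-TZVP, 15.8 kcal/mol. Over 68 steps of the class, computed alike, that change has a median of +10.6 kcal/mol; its middle eight tenths run from +9.8 kcal/mol to +12.3 kcal/mol: this step lies inside that span. The barrier at B3LYP-D3(BJ)/def2-SVP with the class's median added came within 1.7 kcal/mol of the barrier at ωB97M-V/def2-TZVP in eight of ten or more of these steps: allow for as much on a next step of the class. For this step too the sum came within the allowance: 15.3 kcal/mol, 0.5 kcal/mol from its barrier at ωB97M-V/def2-TZVP; taken as it is, the barrier at B3LYP-D3(BJ)/def2-SVP misses that at ωB97M-V/def2-TZVP by 11.1 kcal/mol; this step is one of the 68 steps counted.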